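Student: The same azide and the same bromoalkyne can close a triazole ring in two orientations; which of the two has the smaller barrier, and how do the two saddle points differ?

Tutor: Start with what is drawn. The azide is `CC(C)(C)[N:6]=[N+:9]=[N-:8]`. N6 carries the tert-butyl group, N9 is the central nitrogen with the formal positive charge, and N8 is the terminal nitrogen with the formal negative charge. The alkyne is `C[C:1]#[C:2]Br`. C1 carries a methyl group and C2 carries the bromine. Both ends of the azide must find a carbon of the triple bond, and the reacting atoms N6, N9, N8 and the two alkyne carbons make up a ring of five atoms at each transition state.

Here is the fork. On the bromo-bearing carbon at substituted nitrogen path, N6-C2 forms and N8-C1 forms, which gives `C[c:1]1[n:8][n:9][n:6](C(C)(C)C)[c:2]1Br`, with bromine next to the tert-butyl-bearing nitrogen. On the bromo-bearing carbon at terminal nitrogen path, N6-C1 forms and N8-C2 forms, which gives `Cc1c(Br)nnn1C(C)(C)C`, with the methyl group in that place.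

What would one expect from the structures alone? The forecaster mistook the terminal nitrogen for the nucleophilic end of the azide and the substituted nitrogen for the electrophilic end, when in an azide those roles are the other way round. It reasoned that bromine should pull density from the carbon it sits on, while its lone pairs and the methyl group should enrich the other carbon, though it was probably mistaken about the methyl group, which tends to push π density towards the bromo-bearing carbon instead. The forecaster thought that the terminal nitrogen should therefore pair with the bromo-bearing carbon. It also expected that a methyl group beside the tert-butyl group would bring less repulsion than a bromine there. The forecaster expected that the path with the bromo-bearing carbon at the terminal nitrogen would have the lower barrier.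

A word on conventions before any energy: barriers are counted from the separated molecules; unless something else is named they are given in electronic energy, in the gas phase, at ωB97M-V/def2-TZVP//B3LYP-D3(BJ)/def2-SVP. On the barriers themselves, the blind forecast that the bromo-bearing carbon at terminal nitrogen path would have the lower barrier does not hold: the barrier in electronic energy above the separated molecules at ωB97M-V/def2-TZVP//B3LYP-D3(BJ)/def2-SVP in the gas phase on the bromo-bearing carbon at terminal nitrogen path, 22.8 kcal/mol, and that on the bromo-bearing carbon at substituted nitrogen path, 22.1 kcal/mol, are about the same.

Now follow each path to its saddle point. The optimised geometry for the bromine-next-to-tert-butyl orientation shows that N6-C2 at the transition state of the bromo-bearing carbon at substituted nitrogen path, 2.25 Å, is longer than N8-C1, 2.15 Å. In the other orientation, N8-C2 at the transition state of the bromo-bearing carbon at terminal nitrogen path, 2.12 Å, is shorter than N6-C1, 2.29 Å. A length is one yardstick, and the progress of a bond is another; for that, by bond order is meant the Wiberg bond order in the IAO basis, by charge the IAO charge, at B3LYP-D3(BJ)/def2-SVP. By that yardstick, at the transition state of the bromo-bearing carbon at substituted nitrogen path, N8-C1 and N6-C2 are about equally far along, and N8-C2 and N6-C1 are about equally far along at the transition state of the bromo-bearing carbon at terminal nitrogen path. As to where the saddle points lie along the way, the transition state is early in both paths.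

Next, the charge on the nitrogen that holds the tert-butyl group: the charge on N6 at the transition state of the bromo-bearing carbon at substituted nitrogen path, -0.20 e, is more positive than that at the transition state of the bromo-bearing carbon at terminal nitrogen path, -0.23 e.

What about the product side? The calculation finds that the reaction energy in electronic energy between the separate, relaxed molecules of the two sides at ωB97M-V/def2-TZVP//B3LYP-D3(BJ)/def2-SVP in the gas phase on the bromo-bearing carbon at terminal nitrogen path, -74.9 kcal/mol, and that on the bromo-bearing carbon at substituted nitrogen path, -73.9 kcal/mol, are about the same.

Back to your question, with both barriers from the common zero: the barrier in electronic energy above the separated molecules at ωB97M-V/def2-TZVP//B3LYP-D3(BJ)/def2-SVP in the gas phase of the bromo-bearing carbon at substituted nitrogen path and that of the bromo-bearing carbon at terminal nitrogen path lie 0.7 kcal/mol apart, which counts as about the same. In electronic energy, the bromo-bearing carbon at substituted nitrogen path and the bromo-bearing carbon at terminal nitrogen path lie too close to name a winner.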